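Notes on one ring opening, two substituents. What stays the same in both reactions: a four-membered ring of three carbons and one nitrogen, with a carbon-nitrogen double bond in the ring, one ring methylene and, on the remaining ring carbon, a methyl group. Here is the cyclopropyl member as drawn: `C[C@:6]1(C2CC2)[CH2:9][CH:5]=[N:7]1>>C/[C:6](C1CC1)=[N:7]\[CH:5]=[CH2:9]`. And here is the acetoxy member: `CC(=O)O[C@:6]1(C)[CH2:9][CH:5]=[N:7]1>>CC(=O)O/[C:6](C)=[N:7]/[CH:5]=[CH2:9]`.

Reading the drawings, C9-C6 breaks and the ring is gone. N7-C6 rises to a double bond, C9-C5 rises to a double bond, and C5-N7 drops to a single bond. Each product is an open chain running from the terminal methylene C9 through C5 and N7 to C6.

The one change is the second group on C6: a cyclopropyl ring attached through carbon in one member, an acetoxy group attached through oxygen in the other. That group sits directly on an atom that loses a bond, and the same atom gains double-bond character towards N7. So the open questions are these. How high is each barrier? What does the group on C6 do to C9-C6 at the transition state? Where does each step end?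

Barriers come next, and the convention for these notes is this: unless the sentence names something else, read every energy as electronic energy at ωB97M-V/def2-TZVP on geometries from B3LYP-D3(BJ)/def2-SVP in the gas phase and every barrier as measured from the reactant at its lowest located minimum. In the calculation, going from the acetoxy member to the cyclopropyl member raises the barrier in electronic energy above the reactant at its lowest located minimum at ωB97M-V/def2-TZVP//B3LYP-D3(BJ)/def2-SVP in the gas phase by 2.1 kcal/mol, from 33.3 kcal/mol to 35.4 kcal/mol.

Now the transition states. The group stands on C6. The bond to ask about is C9-C6. How long is it there, and how far has it come? For the vocabulary, by bond order is meant the Wiberg bond order in the IAO basis, at B3LYP-D3(BJ)/def2-SVP. Setting the two saddle points side by side, the two members are about the same in the C9-C6 distance and the share of its change in bond order that C9-C6 has made, all at the transition state. As for the position along the path, the transition state is central in both members.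

Then the end of the step, with each open chain compared to its ring: the reaction energy in electronic energy between the reactant and the product, each at its lowest located minimum at ωB97M-V/def2-TZVP//B3LYP-D3(BJ)/def2-SVP in the gas phase for the acetoxy member, -4.7 kcal/mol, and that for the cyclopropyl member, -5.4 kcal/mol, are about the same.

For the two barriers with the geometry method itself, the barrier in electronic energy above the reactant at its lowest located minimum at B3LYP-D3(BJ)/def2-SVP in the gas phase for the acetoxy member, 28.8 kcal/mol, is lower than that for the cyclopropyl member, 31.7 kcal/mol.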